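In `C[N-:7][N+:3]#[C:1]C(F)(F)F.Clc1cccc(C[C:8]#[CH:9])c1>>C[n:7]1[n:3][c:1](C(F)(F)F)[c:8](Cc2cccc(Cl)c2)[cH:9]1`, a trifluoromethyl group sits on C1 and a methyl group on N7 of the nitrile imine, while the alkyne carries a benzyl group on C8, its phenyl ring chlorinated at a meta position, and a hydrogen on C9.

As drawn, from left to right, this step is a 1,3-dipolar cycloaddition of a nitrile imine to an alkyne.

The nitrile imine is an open chain in which C1 is joined to N3 by a triple bond and N3 to N7 by a single bond, with a formal positive charge on N3 and a formal negative charge on N7. The alkyne is terminal: C8 and C9 share a triple bond, and a methylene group links C8 to the chlorinated ring. The product is one neutral molecule, a pyrazole, whose ring has five atoms, N7, N3, C1, C8 and C9. Two bonds form. The new bond C1-C8 joins the carbon bearing the trifluoromethyl group to the carbon bearing the benzyl group, which puts these two groups on neighbouring ring carbons. The new bond N7-C9 joins the methylated nitrogen to the carbon bearing hydrogen. The drawing shows no link between two atoms gone outright: C1-N3 and C8-C9, each triple on the reactant side, stand as ring bonds on the product side. The formal charges on N3 and N7 are gone from the product, and N3 stands in the ring with no substituent, between N7 and C1.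

The comparison is of electronic energies in the gas phase; one set of geometries, optimised at B3LYP-D3(BJ)/def2-SVP, serves both levels; each reaction energy is taken between the separate, relaxed molecules of the two sides. For this step the calculation gives a reaction energy of -114.8 kcal/mol at M06-2X/def2-TZVP and of -118.5 kcal/mol at ωB97M-V/def2-TZVP, a shift of -3.7 kcal/mol. For this class (384 counted steps), the median shift is -4.0 kcal/mol and eight of ten fall between -5.1 kcal/mol and -3.1 kcal/mol; this step, one of those counted, lies inside that span. With a further step of this class in hand, the estimate of the reaction energy at ωB97M-V/def2-TZVP is the value at M06-2X/def2-TZVP less 4.0 kcal/mol, usually to within 1.1 kcal/mol, that span's farthest reach from its median; it is the shift's spread that the margin measures: how near either level comes to the true value is another matter. On this step: -114.8 kcal/mol less 4.0 kcal/mol gives -118.8 kcal/mol, against -118.5 kcal/mol at ωB97M-V/def2-TZVP; the two values lie 0.3 kcal/mol apart, inside the margin.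

How often such an estimate holds was counted on some computed cases of the class; for further cases it may hold less often.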